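Which bonds does the step `[CH:6]#[CH:3].CC(=O)OCO[BH:5]OCOC(C)=O>>CC(=O)OCO[B:5](OCOC(C)=O)[CH:6]=[CH2:3]` make and break? C6-B5 forms, C3-H5 forms and B5-H5 breaks. As drawn, from left to right, this step is a hydroboration of an alkyne by a free monomeric borane, boron and hydrogen adding to one side over four centres.

On the left stand two molecules. The alkyne is ethyne, `[CH:6]#[CH:3]`, with a triple bond between C6 and C3 and one hydrogen on each of these two carbons. Nothing but the labels tells C6 from C3, so boron on either carbon gives the same product. The borane is `CC(=O)OCO[BH:5]OCOC(C)=O`: B5 carries H5 and two oxygens, and each oxygen is the start of an acetoxymethoxy group. Such a group runs from that oxygen through a methylene carbon to a second oxygen, which is the single-bonded oxygen of an acetate ester. The two groups on B5 are identical.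

On the right stands one molecule, `CC(=O)OCO[B:5](OCOC(C)=O)[CH:6]=[CH2:3]`. C6 has taken the place of H5 on B5, and H5 has gone to C3. C6-C3 is drawn as a double bond here, against the triple bond on the left. The product is an alkene with boron on one end. C6 is the end that bears B5 and one hydrogen. C3 is a methylene end, and its two hydrogens are the one it had in ethyne and H5.

Everything here is at B3LYP-D3(BJ)/def2-SVP in the gas phase, the geometries and harmonic frequencies too; both reaction energies are differences between the separate, relaxed molecules of the two sides, product side less reactant side; the class is one in which two molecules become one; free energies are for ideal gases at 298.15 K, each species at 1 atm. For this step the calculation gives a reaction energy of -53.8 kcal/mol in electronic energy and of -39.6 kcal/mol in free energy: its correction is +14.2 kcal/mol. By itself the entropy term is +10.9 kcal/mol: of two molecules' translation and rotation only one molecule's is left in the product; the remaining +3.3 kcal/mol of the correction comes from zero-point energy and thermal enthalpy. Leaving the class aside and counting all 22,021 computed steps in which two molecules become one, none larger than 28 non-hydrogen atoms, the median of the corrections is +18.1 kcal/mol and four in five fall between +16.1 kcal/mol and +19.7 kcal/mol; a step of an unknown class can go by this: add 18.1 kcal/mol to its electronic reaction energy, give or take 2.0 kcal/mol. That count is mostly of cycloadditions, though, and a whole class of any kind can lie outside its margin, often at about 15 kcal/mol. Within the class, over 104 counted steps, the correction has its median at +15.4 kcal/mol; +13.8 kcal/mol to +16.6 kcal/mol holds four of five; the step told here stands inside that range. Knowing the class sharpens the estimate: add 15.4 kcal/mol to the electronic reaction energy of a further step to reach the one in free energy, margin 1.6 kcal/mol (how far that range reaches from its median); both margins are on the correction between the two kinds of energy, neither on the level's own error. On this step the coarser rule gives -35.7 kcal/mol against -39.6 kcal/mol computed: 3.9 kcal/mol apart, outside the coarser rule's margin of 2.0 kcal/mol. The class's rule, worked likewise: -53.8 kcal/mol plus 15.4 kcal/mol gives -38.4 kcal/mol, 1.2 kcal/mol from the computed -39.6 kcal/mol, inside the class's margin of 1.6 kcal/mol; on this step the class's rule is the closer of the two.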